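On seeing the two structures, the forecaster pictured a ring of six reacting atoms closing in a single event. The drawn molecules show what must happen: partner A is `Cl[C:6]1=[CH:7]C[CH:8]=[CH:5]1`, which bears C5, C6, C7 and C8, and partner B is `N#C/[CH:2]=[CH:1]/Cl`, which bears C1 and C2. Partner A is a five-membered ring with two double bonds and a chlorine on C6. Partner B is an alkene with a cyano group on C2 and a chlorine on C1. In the product, `N#C[C@@H:2]1[C@@H:1](Cl)[C@@H:8]2[CH:5]=[C:6](Cl)[C@H:7]1C2`, C7-C2 forms and C8-C1 forms, and a methylene bridge spans C7 and C8.

Which of the two new bonds should be the shorter one at the saddle point? The forecaster reasoned that the cyano group pulls electron density away, so that C1 should be the more electrophilic end of the alkene. It thought that C7, next to the chlorine-bearing C6, should be the stronger donor end of the ring. The forecaster judged the pairing of ends in this path to be imperfect and expected two unequal distances. C8-C1 should then be the shorter contact and C7-C2 the longer one. The forecaster thought that the chlorine on C1 would offset part of the electronic pull, so the difference should stay moderate.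

How high should the climb be? The forecaster reasoned that a ring of this kind adds easily to a cyano-bearing alkene. It thought that the chlorine on the alkene would slow the addition somewhat, and that the chlorine on the ring would matter hardly at all. For the place of the saddle point along the path, the forecaster expected a position midway between the two ends.

Now the geometry from the optimised saddle point, which has the endo shape. The contact at the cyano-bearing carbon comes out as a C7-C2 distance of 2.33 Å at the transition state. For this distance, the forecast of 2.35 Å for C7-C2 is 0.02 Å longer than the calculated value and counts as a hit.

The other contact, at the chlorine-bearing carbon of partner B, appears as a C8-C1 distance of 2.15 Å. The forecast of 2.15 Å for C8-C1 is exactly the calculated value and counts as a hit. For scale, the finished bonds show a C7-C2 distance of 1.57 Å at the product end of the path and a C8-C1 distance of 1.56 Å.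

How do the electrons move between the partners? A word on definitions comes in here: charges are IAO charges and bond orders are Wiberg bond orders in the IAO basis, at B3LYP-D3(BJ)/def2-SVP. In the frontier orbitals, the gap from the HOMO of partner A to the LUMO of partner B at B3LYP-D3(BJ)/def2-SVP, 4.2 eV, is smaller than the gap from the HOMO of partner B to the LUMO of partner A at B3LYP-D3(BJ)/def2-SVP, 6.9 eV. At the saddle point partner A has given up 0.17 e of charge at the transition state, and partner B has taken up 0.17 e of charge at the transition state.

What does the climb cost? The convention for the energies: barriers are counted from the separated molecules; unless something else is named they are given in electronic energy, in the gas phase, at ωB97M-V/def2-TZVP//B3LYP-D3(BJ)/def2-SVP. Splitting the climb into its parts, the 16.9 kcal/mol of electronic energy to distort partner A, the 13.6 kcal/mol of electronic energy to distort partner B and the electronic interaction energy of -19.5 kcal/mol between them add up to the barrier of 11.0 kcal/mol in electronic energy above the separated molecules at B3LYP-D3(BJ)/def2-SVP in the gas phase. A change of surroundings was also tried: going from the gas phase to the SMD (solvation model based on density) continuum model of acetonitrile at B3LYP-D3(BJ)/def2-SVP, in electronic energy, moves the barrier, counted from the separated molecules, by 0.2 kcal/mol, which counts as about the same. On the far side of the saddle point the calculation finds a -32.6 kcal/mol reaction energy in electronic energy between the separate, relaxed molecules of the two sides at ωB97M-V/def2-TZVP//B3LYP-D3(BJ)/def2-SVP in the gas phase. Across the functionals, with the saddle point and the minima on both sides kept as optimised at B3LYP-D3(BJ)/def2-SVP, the barrier in electronic energy above the separated molecules in the gas phase comes to 11.0 kcal/mol at B3LYP-D3(BJ)/def2-SVP, 15.3 kcal/mol at B3LYP-D3(BJ)/def2-TZVP, 12.3 kcal/mol at PBE0-D3(BJ)/def2-TZVP, 15.7 kcal/mol at ωB97X-D/def2-SVP and 17.0 kcal/mol at ωB97M-V/def2-TZVP. As to the height, the blind forecast of 17.0 kcal/mol for the barrier in electronic energy above the separated molecules at ωB97M-V/def2-TZVP//B3LYP-D3(BJ)/def2-SVP in the gas phase is exactly the calculated value and counts as a hit.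

How far have the bonds come at the top? By bond order, C7-C2 has covered 34% of the way to its product bond order at the transition state, and C8-C1 has covered 42% of the way to its product bond order. In the mean, the two forming bonds have made 38% of their change in bond order on average. The bonds inside the two partners show a bond order of 1.38 for C6-C5, a bond order of 1.40 for C7-C6 and a bond order of 1.40 for C2-C1. Concerning the place of the saddle point on the path, the blind forecast that the transition state would be central does not hold: the saddle point is early.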